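What sits on and next to the reacting atoms in `Fc1c(F)c(F)c([C:3]#[N+:2][S-:1])c(F)c1F.FC(F)(F)[C:5]#[CH:7]>>Fc1c(F)c(F)c(-[c:3]2[n:2][s:1][cH:7][c:5]2C(F)(F)F)c(F)c1F`? As drawn, from left to right, this step is a 1,3-dipolar cycloaddition of a nitrile sulfide to an alkyne.

What does the first molecule bring? In `Fc1c(F)c(F)c([C:3]#[N+:2][S-:1])c(F)c1F`, three atoms form a chain: C3, N2 and S1. C3 carries a pentafluorophenyl group, a benzene ring with fluorine on each of the five positions left open. A triple bond joins C3 to N2. N2 carries the formal positive charge. S1 stands at the end of the chain, carries the formal negative charge and bears no substituent.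

What does the second molecule bring? In `FC(F)(F)[C:5]#[CH:7]`, C5 and C7 are the two ends of a triple bond. C5 carries the trifluoromethyl group, and C7 carries one hydrogen.

Which bonds change? Two bonds form: C3-C5 and S1-C7. Each of them joins one end of the three-atom chain to one end of the alkyne. The carbon end of the chain goes to the carbon bearing the trifluoromethyl group, and the sulfur end goes to the carbon bearing the hydrogen. C3-N2 and C5-C7, the triple bonds of the two reactants, each become a bond of the new ring. No atom leaves.

What is new in the product? `Fc1c(F)c(F)c(-[c:3]2[n:2][s:1][cH:7][c:5]2C(F)(F)F)c(F)c1F` holds a five-membered ring of three carbons, one nitrogen and one sulfur, and the formal charges are gone. C3 keeps the pentafluorophenyl group, C5 the trifluoromethyl group and C7 its hydrogen. C3 and C5 are now bonded, so the two fluorinated groups stand on neighbouring ring atoms.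

Gas phase, electronic energies, barriers from the complex of the two partners; the geometries come from B3LYP-D3(BJ)/def2-SVP. The two molecules first bind to a complex that lies 9.7 kcal/mol below them at B3LYP-D3(BJ)/def2-SVP; from the separated molecules the saddle point stands at 1.7 kcal/mol: the barriers here count from the complex, where the climb starts. One caution: in a basis of this size each partner borrows the other's basis functions once the two are close, which lowers the complex and the transition state by a few kcal/mol against the separated molecules (basis-set superposition).

+0.5 kcal/mol: by so much this step's barrier moves from B3LYP-D3(BJ)/def2-SVP, 11.4 kcal/mol, to B3LYP-D3(BJ)/def2-TZVP, 11.9 kcal/mol. For that change the class's median is +0.5 kcal/mol over 363 steps computed alike; eight of ten lie between -0.4 kcal/mol and +1.0 kcal/mol; this step lies inside that span. Between B3LYP-D3(BJ)/def2-SVP and B3LYP-D3(BJ)/def2-TZVP the class's median move is small, +0.5 kcal/mol: on a next step of this class computed alike it is the allowance that counts: 0.9 kcal/mol around the barrier at B3LYP-D3(BJ)/def2-SVP with the median added, as in eight of ten or more of these steps. For this step too the sum came within the allowance: 11.9 kcal/mol, 0.0 kcal/mol from its barrier at B3LYP-D3(BJ)/def2-TZVP; with nothing added the two barriers lie 0.5 kcal/mol apart; this step is itself among the 363 steps counted.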